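In `C[C:5](C)([N:6]=[C:9]=O)[C:4](=O)O>>C[C:5]1(C)[C:9](=O)[N:6]1[C:4](=O)O`, C5 is a quaternary carbon: it bears two methyl groups, the isocyanate nitrogen N6 and the carboxyl carbon C4. A carbon-carbon bond forms, a carbon-nitrogen bond forms, a carbon-carbon bond breaks and a carbon-nitrogen double bond becomes a single bond: this step and the other members of its class, steps that start from one molecule, taken from a public data set and computed anew, share this pattern of bonds. The class takes in which changing bonds share an atom and leaves out all else in a structure; in size the members go up to 10 non-hydrogen atoms. The reactant is one open-chain molecule in which an isocyanate group and a carboxylic acid group share the carbon C5. N6 is joined to C5 by a single bond and to C9 by a double bond. C9, the central carbon of the isocyanate group, also carries a doubly bonded oxygen. C4 carries a doubly bonded oxygen and a hydroxyl group. The C5-C4 bond breaks, the C4-N6 bond forms, the C5-C9 bond forms, and N6-C9 drops to a single bond. At the saddle point, C4, C5, N6 and C9 make up a ring of four atoms. The product holds a new three-membered ring of C5, C9 and N6: C9 is now a ring carbonyl carbon, N6 bears the carboxyl group through C4, and C5 bears its two methyl groups beside its two ring bonds. Barriers from the minimum at the reactant end of the path, in electronic energy, in the gas phase, on geometries optimised at B3LYP-D3(BJ)/def2-SVP. Between M06-2X/def2-TZVP and ωB97M-V/def2-TZVP this step's barrier moves by +0.3 kcal/mol: from 88.1 kcal/mol to 88.4 kcal/mol. Among the 101 steps of its class computed alike the median move is +0.7 kcal/mol; between -1.2 kcal/mol and +2.2 kcal/mol lie eight of ten: this step lies inside that span. A median move of +0.7 kcal/mol is less than the scatter around it: the allowance counts for more than the median; the barrier at ωB97M-V/def2-TZVP of a next step computed alike is estimated by its barrier at M06-2X/def2-TZVP with the class's median added, give or take 1.9 kcal/mol: of the steps counted, eight of ten or more bear that out. This step itself: 88.1 kcal/mol at M06-2X/def2-TZVP against 88.4 kcal/mol at ωB97M-V/def2-TZVP, 0.3 kcal/mol apart; with the median added 88.8 kcal/mol, 0.4 kcal/mol apart: within the allowance; for this one step adding the median widens the miss. This step is one of the 101 steps counted.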